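`C[C:4](=[O:5])[C:1](c1ccco1)=[C:3]=[O:6].[CH2:2]=[O:9]`

Two bonds have to be made, O5-C2 and C3-O9, and three double bonds, O5-C4, C1-C3 and C2-O9, each have to give way to a single bond in `C[C:4](=[O:5])[C:1](c1ccco1)=[C:3]=[O:6].[CH2:2]=[O:9]>>C[C:4]1=[C:1](c2ccco2)[C:3](=[O:6])[O:9][CH2:2][O:5]1`. The step drawn here, read from left to right, is a [4+2] cycloaddition of an alpha-oxoketene with a carbonyl compound to a 1,3-dioxin-4-one. On the left stands the alpha-oxoketene `C[C:4](=[O:5])[C:1](=[C:3]=[O:6])c1ccco1`, with C3 as the central carbon of its ketene unit, double-bonded to C1 on one side and to O6 on the other. C1 carries two groups: an acetyl group, whose carbonyl carbon C4 holds O5 and a methyl group, and a furan ring, attached through the ring carbon next to the furan oxygen. Beside it stands formaldehyde, `[CH2:2]=[O:9]`, whose carbon C2 bears two hydrogens and whose oxygen is O9. On the right stands a single molecule, `C[C:4]1=[C:1](c2ccco2)[C:3](=[O:6])[O:9][CH2:2][O:5]1`, built on a six-membered ring of C4, C1, C3, O9, C2 and O5. C4-C1 rises to a double bond inside that ring. C2 is now a methylene carbon between two ring oxygens, an acetal carbon. C3 is now the carbonyl carbon of a cyclic ester, with O6 outside the ring. Only the level of the energy changes: the geometries are those of B3LYP-D3(BJ)/def2-SVP; electronic energies in the gas phase are used throughout; each reaction energy is taken between the separate, relaxed molecules of the two sides. The reaction energy of this step is -34.5 kcal/mol at B3LYP/def2-SVP, -39.0 kcal/mol at B3LYP-D3(BJ)/def2-SVP; that is a shift of -4.5 kcal/mol. For this class (473 counted steps), the shift has its median at -6.1 kcal/mol; -7.6 kcal/mol to -4.3 kcal/mol holds eight of ten; this step, one of those counted, lies inside that span. Given a further step of the class, the class's rule gives its reaction energy at B3LYP-D3(BJ)/def2-SVP as the one at B3LYP/def2-SVP less 6.1 kcal/mol, allowing 1.8 kcal/mol (how far the span above reaches from its median); that margin is on the change of level alone. For this step the rule yields -34.5 kcal/mol less 6.1 kcal/mol, that is -40.6 kcal/mol, where B3LYP-D3(BJ)/def2-SVP gives -39.0 kcal/mol; 1.6 kcal/mol apart, inside the margin.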